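`[CH2:1]=[CH:9][CH:7]=[CH2:2].O=C1C=CC(=O)[CH:5]=[C:6]1Br`

Six atoms make up the ring at the saddle point: C1, C9, C7 and C2 from the diene `C=CC=C`, and C5 and C6 from the bromoquinone `O=C1C=CC(=O)C(Br)=C1`. With labels the whole step is `[CH2:1]=[CH:9][CH:7]=[CH2:2].O=C1C=CC(=O)[CH:5]=[C:6]1Br>>O=C1C=CC(=O)[C@H:5]2[CH2:2][CH:7]=[CH:9][CH2:1][C@@:6]12Br`. Reading the drawn structures: C1-C6 forms and C2-C5 forms. C1-C9 drops to a single bond, C7-C2 drops to a single bond, and C6-C5 drops to a single bond. C9-C7 rises to a double bond. C6 is the carbon that carries bromine; C5 carries a hydrogen. Both sit between the two carbonyl carbons of the quinone. The other ring double bond of the quinone takes no part and stays as drawn in the product `O=C1C=CC(=O)[C@]2(Br)CC=CC[C@H]12`. The approach is endo.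

Note to self on how the energies were obtained. The saddle point and the minima on both sides were optimised once, at the level named in the next sentence; every other level is a single point on those same structures. For the convention, the level is B3LYP-D3(BJ)/def2-SVP in the gas phase and the energies are given in electronic energy, unless something else is named; a barrier is counted from the separated molecules.

Questions to keep open while reading on. How high is the climb at the geometry's own level? How does the number differ when only the basis set is exchanged? What do the other two functionals give, each with two basis sets?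

Starting point: the optimised structures yield a barrier in electronic energy above the separated molecules at B3LYP-D3(BJ)/def2-SVP in the gas phase that comes to 7.6 kcal/mol. The product side of the same calculation has a reaction energy in electronic energy between the separate, relaxed molecules of the two sides at B3LYP-D3(BJ)/def2-SVP in the gas phase that comes to -44.9 kcal/mol.

Same functional, other basis set: going from B3LYP-D3(BJ)/def2-SVP to B3LYP-D3(BJ)/6-31G(d)//B3LYP-D3(BJ)/def2-SVP, in electronic energy in the gas phase, moves the barrier, counted from the separated molecules, by 0.6 kcal/mol, which counts as about the same.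

Next functional by name, with its two basis sets in turn. For the one, going from B3LYP-D3(BJ)/def2-SVP to M06-2X/6-31G(d)//B3LYP-D3(BJ)/def2-SVP, in electronic energy in the gas phase, raises the barrier, counted from the separated molecules, by 2.1 kcal/mol. For the other, going from B3LYP-D3(BJ)/def2-SVP to M06-2X/def2-TZVP//B3LYP-D3(BJ)/def2-SVP, in electronic energy in the gas phase, raises the barrier, counted from the separated molecules, by 5.6 kcal/mol. The reaction energies there are a reaction energy in electronic energy between the separate, relaxed molecules of the two sides at M06-2X/6-31G(d)//B3LYP-D3(BJ)/def2-SVP in the gas phase that comes to -50.2 kcal/mol and a reaction energy in electronic energy between the separate, relaxed molecules of the two sides at M06-2X/def2-TZVP//B3LYP-D3(BJ)/def2-SVP in the gas phase that comes to -43.8 kcal/mol.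

Third functional, again two basis sets. With the geometry's own basis set, going from B3LYP-D3(BJ)/def2-SVP to ωB97X-D/def2-SVP//B3LYP-D3(BJ)/def2-SVP, in electronic energy in the gas phase, raises the barrier, counted from the separated molecules, by 4.0 kcal/mol. With the triple-zeta one, going from B3LYP-D3(BJ)/def2-SVP to ωB97X-D/def2-TZVP//B3LYP-D3(BJ)/def2-SVP, in electronic energy in the gas phase, raises the barrier, counted from the separated molecules, by 8.0 kcal/mol.

For quick reference later, all six side by side: on the geometries optimised at B3LYP-D3(BJ)/def2-SVP, the saddle point's and those of the minima on both sides, the barrier in electronic energy above the separated molecules in the gas phase comes to 7.6 kcal/mol at B3LYP-D3(BJ)/def2-SVP, 6.9 kcal/mol at B3LYP-D3(BJ)/6-31G(d), 9.6 kcal/mol at M06-2X/6-31G(d), 13.2 kcal/mol at M06-2X/def2-TZVP, 11.6 kcal/mol at ωB97X-D/def2-SVP and 15.6 kcal/mol at ωB97X-D/def2-TZVP.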